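`O[C:2](O)=[O:3].C=[CH:8][C:9](C)(C)[CH3:1]`

Bonds C8-C2 and H1-O3 have to form and bonds C9-C8 and C1-H1 have to break in `O[C:2](O)=[O:3].C=[CH:8][C:9](C)(C)[CH3:1]>>C[C:9](C)=[CH2:1].C=[CH:8][C:2](O)(O)[OH:3]`: what do the reacting atoms bear, and how are these changes arranged among them? A carbon-carbon bond forms, a hydrogen-oxygen bond forms, a carbon-carbon bond breaks, a carbon-hydrogen bond breaks, a carbon-carbon single bond becomes a double bond and a carbon-oxygen double bond becomes a single bond: this pattern the step shares with the other members of its class, steps that start from two molecules, all from a public data set, all recomputed at one level. The class takes in which changing bonds share an atom and leaves out all else in a structure; in size the members go up to 10 non-hydrogen atoms. The first molecule, `[O:3]=[C:2](O)O`, is carbonic acid: C2 carries two hydroxy groups and a double bond to O3, which bears no hydrogen. The second molecule, `C=[CH:8][C:9](C)(C)[CH3:1]`, is an alkene whose methylene end is double-bonded to C8. C8 bears one hydrogen and a single bond to C9. C9 is a quaternary carbon: it bears two methyl groups and C1, a third methyl carbon, and H1 is one of the three hydrogens on C1. The reacting atoms are linked in the order C1, H1, O3, C2, C8, C9, and C9 is joined back to C1. At the saddle point these atoms form a ring of six atoms. Across the step, H1 changes its partner from C1 to O3, and C8 changes its partner from C9 to C2. One product, `[CH2:1]=[C:9](C)C`, is an alkene: C9-C1 rises to a double bond, and C1 now bears two hydrogens as a methylene end. In the other product, `C=[CH:8][C:2](O)(O)[OH:3]`, C2-O3 drops to a single bond; C2 now bears three hydroxy groups and the alkenyl carbon C8, with O3 and H1 making up the new hydroxy group. One level throughout, B3LYP-D3(BJ)/def2-SVP, gas phase, geometries and harmonic frequencies included; in this class two molecules meet at the saddle point; each barrier is taken from the separated molecules. A barrier with zero-point energy is the electronic barrier plus the change in the energy that vibrations retain at absolute zero. This step's barrier goes from 81.8 kcal/mol in electronic energy to 78.9 kcal/mol with zero-point energy: by -2.9 kcal/mol. 48 steps counted for the class: a median correction of -2.1 kcal/mol, four in five between -3.6 kcal/mol and -0.9 kcal/mol; this step's correction lies inside that range. The rule to carry over: electronic barrier less 2.1 kcal/mol gives the barrier with zero-point energy, within 1.5 kcal/mol for at least four in five counted steps. Tried on this step: 81.8 kcal/mol with 2.1 kcal/mol taken off comes to 79.7 kcal/mol; the calculation gives 78.9 kcal/mol: 0.8 kcal/mol off, inside the margin. For steps of this kind the more reliable ωB97M-V/def2-TZVP puts the electronic barrier about 9 kcal/mol higher than B3LYP-D3(BJ)/def2-SVP does, which would make it about 91 kcal/mol for this step.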